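`Br/[CH:9]=[CH:4]/[CH:3]=[CH2:5].O=C[CH:1]=[CH2:8]`

Start with the ring in which the bonds change: at the saddle point the reacting atoms C1, C8, C5, C3, C4 and C9 form a ring of six atoms. You have two molecules in front of you. One is the diene `Br/[CH:9]=[CH:4]/[CH:3]=[CH2:5]`, which carries bromine on C9. The other is `O=C[CH:1]=[CH2:8]`, whose aldehyde group hangs on C1. What has to happen for them to become `O=C[C@H:1]1[C@H:9](Br)[CH:4]=[CH:3][CH2:5][CH2:8]1`? Read it off the drawings. C5-C8 forms and C9-C1 forms. C5-C3 drops to a single bond, C4-C9 drops to a single bond, and C8-C1 drops to a single bond. C3-C4 rises to a double bond. The diene reacts in its s-cis shape, and the transition state treated here is the exo one.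

Now to the energies, and you need a convention for them: what follows is electronic energy at B3LYP-D3(BJ)/def2-SVP in the gas phase wherever nothing else is named, with each barrier counted from the separated molecules. The saddle point and the minima on both sides were optimised at that level, and every other level you will meet is a single point on those same structures. So here are the questions for today. What happens to the barrier of this one step when you keep the structures and exchange the level? Which way does each change go, and by how much?

Take the levels in the order of their names, and begin with the shifts. Leave the dispersion term out and keep the basis set: in electronic energy in the gas phase, the change from B3LYP-D3(BJ)/def2-SVP to B3LYP/def2-SVP//B3LYP-D3(BJ)/def2-SVP raises the barrier, counted from the separated molecules, by 9.3 kcal/mol. Next, again leaving that term out, the other small basis set: in electronic energy in the gas phase, the change from B3LYP-D3(BJ)/def2-SVP to B3LYP/6-31G(d)//B3LYP-D3(BJ)/def2-SVP raises the barrier, counted from the separated molecules, by 8.9 kcal/mol. What if you keep the dispersion term and exchange only the basis set? Then in electronic energy in the gas phase, the change from B3LYP-D3(BJ)/def2-SVP to B3LYP-D3(BJ)/6-31G(d)//B3LYP-D3(BJ)/def2-SVP moves the barrier, counted from the separated molecules, by 0.4 kcal/mol, which counts as about the same. Two levels with a triple-zeta basis set remain. For one of them, in electronic energy in the gas phase, the change from B3LYP-D3(BJ)/def2-SVP to M06-2X/def2-TZVP//B3LYP-D3(BJ)/def2-SVP raises the barrier, counted from the separated molecules, by 6.2 kcal/mol. For the other, in electronic energy in the gas phase, the change from B3LYP-D3(BJ)/def2-SVP to ωB97M-V/def2-TZVP//B3LYP-D3(BJ)/def2-SVP raises the barrier, counted from the separated molecules, by 7.6 kcal/mol.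

Only now look at the barriers themselves. How high is the climb at each level? The answer for this saddle point is that, keeping the structures of the saddle point and of the minima on both sides as B3LYP-D3(BJ)/def2-SVP gave them, the barrier in electronic energy above the separated molecules in the gas phase is 9.6 kcal/mol at B3LYP-D3(BJ)/def2-SVP, 18.5 kcal/mol at B3LYP/6-31G(d), 18.9 kcal/mol at B3LYP/def2-SVP, 9.2 kcal/mol at B3LYP-D3(BJ)/6-31G(d), 15.8 kcal/mol at M06-2X/def2-TZVP and 17.2 kcal/mol at ωB97M-V/def2-TZVP.

And the other side of the step, the energy from the two separate molecules to the ring product? At the geometry's own level the calculation finds a reaction energy in electronic energy between the separate, relaxed molecules of the two sides at B3LYP-D3(BJ)/def2-SVP in the gas phase that comes to -46.8 kcal/mol. On the same structures you get a reaction energy in electronic energy between the separate, relaxed molecules of the two sides at B3LYP/def2-SVP//B3LYP-D3(BJ)/def2-SVP in the gas phase that comes to -37.7 kcal/mol. You then meet a reaction energy in electronic energy between the separate, relaxed molecules of the two sides at B3LYP/6-31G(d)//B3LYP-D3(BJ)/def2-SVP in the gas phase that comes to -37.8 kcal/mol. With the dispersion term back in place there is a reaction energy in electronic energy between the separate, relaxed molecules of the two sides at B3LYP-D3(BJ)/6-31G(d)//B3LYP-D3(BJ)/def2-SVP in the gas phase that comes to -46.9 kcal/mol. The two remaining levels close the list, beginning with a reaction energy in electronic energy between the separate, relaxed molecules of the two sides at M06-2X/def2-TZVP//B3LYP-D3(BJ)/def2-SVP in the gas phase that comes to -45.2 kcal/mol. The final entry is a reaction energy in electronic energy between the separate, relaxed molecules of the two sides at ωB97M-V/def2-TZVP//B3LYP-D3(BJ)/def2-SVP in the gas phase that comes to -47.1 kcal/mol.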